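`C[Si](C)(C)[N:3]=[N+:4]=[N-:9].N#C[CH:1]=[CH2:8]>>C[Si](C)(C)[N:3]1[N:4]=[N:9][C@@H:1](C#N)[CH2:8]1`

`C[Si](C)(C)[N:3]=[N+:4]=[N-:9].COC[CH:1]=[CH2:8]>>COC[C@H:1]1[N:9]=[N:4][N:3]([Si](C)(C)C)[CH2:8]1`

Taken from left to right as drawn, each of the two reactions is a 1,3-dipolar cycloaddition of an azide to an alkene.

Both members begin from the same azide, trimethylsilyl azide, a chain of the three nitrogen atoms N3, N4 and N9 with the silicon on N3, and each pairs it with an alkene whose double bond joins C1 to the terminal methylene carbon C8. On the left-hand side of each reaction stand these two separate molecules; on the right-hand side stands one molecule, built on a five-membered ring of N3, N4, N9, C1 and C8. The right-hand side has two bonds that the left-hand side lacks: N3-C8 forms and N9-C1 forms. C1-C8 drops to a single bond, and N3-N4 drops to a single bond; the formal charges drawn on N4 and N9 are gone from the ring. The one group that is changed is the group on C1: the cyano member carries a cyano group there, the methoxymethyl member a methoxymethyl group. On each side that group sits directly on C1, an atom whose bonds change: on the left-hand side on an alkene carbon, on the right-hand side on the ring carbon bonded to N9. In the methoxymethyl member, the group's oxygen stands one carbon away from C1.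

The four reaction energies are electronic energies, computed at B3LYP-D3(BJ)/def2-SVP; which member has the lower, that is the more negative, reaction energy is said only for differences above 1.0 kcal/mol; reactants and products keep their gas-phase structures, and the solvent model is applied to these in a single-point calculation; a reaction energy is, for both members, the difference between the separate, relaxed molecules of the two sides, left-hand side subtracted from right-hand side.

In the gas phase the cyano member shows a reaction energy of -16.4 kcal/mol, the methoxymethyl member one of -23.6 kcal/mol; the difference comes to 7.2 kcal/mol, and the lower value belongs to the methoxymethyl member.

The cyano member's reaction energy in a conductor-like polarizable continuum model of acetonitrile amounts to -17.6 kcal/mol, the methoxymethyl member's to -24.0 kcal/mol; the methoxymethyl member's reaction energy is the lower of the two, by 6.4 kcal/mol.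

Run the methoxymethyl member's reaction forwards and the cyano member's backwards, on paper: the energy of that exchange is the methoxymethyl member's reaction energy less the cyano member's.

The step from the gas phase to the conductor-like model of acetonitrile changes the reaction energy of the cyano member by -1.2 kcal/mol and that of the methoxymethyl member by -0.4 kcal/mol; that takes the difference from -7.2 kcal/mol to -6.4 kcal/mol: a change of 0.8 kcal/mol.

For 837 counted pairs from 758 reactions of the class, 0.5 kcal/mol is the median size of a difference's change, 1.0 kcal/mol that of a reaction energy's shift; in eight pairs out of ten the change is 1.3 kcal/mol or less; of 574 pairs with a lower member in the gas phase, that member is still the lower in the conductor-like model of acetonitrile in 505, the other one in 8, and the call is too close in 61; this pair is one of the pairs counted for the class.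

If a pair is a new one of this class, carry the difference in the gas phase over unchanged; eight times out of ten the difference in the conductor-like model of acetonitrile lies within 1.3 kcal/mol of that; of the 574 ranked pairs the ranking survives in 505; a difference changes by 0.5 kcal/mol in the median, a reaction energy on its own shifts by 1.0 kcal/mol: at least twice as much; the accuracy of the continuum model is not what these counts test.

This pair's own difference changes by 0.8 kcal/mol between the two settings, within the rule's 1.3 kcal/mol; and the methoxymethyl member keeps the lower reaction energy from the gas phase to the conductor-like model of acetonitrile.

How often such an estimate holds was counted on some computed cases of the class; for further cases it may hold less often.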